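`CO[C@H:7]1[CH:1]=[C:9](c2ccccn2)[C:6]1=O>>CO/[CH:7]=[CH:1]\[C:9](c1ccccn1)=[C:6]=O`

`CO[C@H:7]1[CH:1]=[C:9](C=O)[C:6]1=O>>CO/[CH:7]=[CH:1]\[C:9](C=O)=[C:6]=O`

Taken from left to right as drawn, the one reaction is an electrocyclic ring opening of a cyclobutenone to a vinylketene and so is the other.

Both reactions run over the same four ring carbons, C7, C1, C9 and C6. On the left-hand side of the 2-pyridyl member and of the formyl member stands a cyclobutenone: C6 carries the carbonyl oxygen, C1 and C9 are joined by the ring's double bond, and C7 is a saturated ring carbon bearing a methoxy group and a hydrogen. On the right-hand side of each stands an open-chain vinylketene, with the methoxy group at the vinyl end on C7 and the ketene unit at C9 and C6. C6-C7 is lost, which opens the ring. C1-C7 rises to a double bond, C6-C9 rises to a double bond, and C9-C1 drops to a single bond. The one group that is changed is the substituent on C9: a pyridine ring in the 2-pyridyl member, joined through the ring carbon next to its nitrogen, and a formyl group in the formyl member, joined through its carbonyl carbon. On each side this group stands on an atom whose bonds change: on the left-hand side at one end of the ring's double bond and next to C6, on the right-hand side on the ketene carbon that bears no oxygen, between C1 and C6.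

Lower means further towards the negative; at 1.0 kcal/mol or less apart, two reaction energies are too close to call; only the level changes; the reaction energies stay electronic and in the gas phase; for both members the reaction energy is taken between the reactant and the product, each at its lowest located minimum, right-hand side less left-hand side; reactants and products keep the structures optimised at B3LYP-D3(BJ)/def2-SVP, at whichever level their energy is computed.

For the reaction energy at B3LYP/def2-SVP the calculation returns -6.9 kcal/mol for the 2-pyridyl member and -19.5 kcal/mol for the formyl member: a difference of 12.6 kcal/mol, and the formyl member lies lower.

The reaction energies at B3LYP-D3(BJ)/def2-SVP are -7.5 kcal/mol (the 2-pyridyl member) and -19.8 kcal/mol (the formyl member): a difference of 12.3 kcal/mol, and the formyl member lies lower.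

The difference, the formyl member's reaction energy less the 2-pyridyl member's, is what a formal exchange would cost or give: the formyl member's reaction forwards together with the 2-pyridyl member's backwards.

Between B3LYP/def2-SVP and B3LYP-D3(BJ)/def2-SVP the shifts in reaction energy are -0.6 kcal/mol for the 2-pyridyl member, -0.3 kcal/mol for the formyl member; that takes the difference from -12.6 kcal/mol to -12.3 kcal/mol: a change of 0.3 kcal/mol.

The count for this class covers 350 pairs built from 307 reactions: a pair's difference changes by a median of 0.4 kcal/mol, against 0.6 kcal/mol for a reaction energy alone, both as sizes; in eight pairs out of ten the change is 0.8 kcal/mol or less; 253 pairs can be ranked at B3LYP/def2-SVP, and at B3LYP-D3(BJ)/def2-SVP the ranking is unchanged in 238, reversed in none and lost, as too close, in 15; this pair was itself counted.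

For a pair of the class that was not counted, no correction is applied: the difference at B3LYP/def2-SVP is taken over at B3LYP-D3(BJ)/def2-SVP, and eight times out of ten that misses by 0.8 kcal/mol or less; in 238 of the 253 ranked pairs the lower member stays the same; single reaction energies are shifted more, but less than twice as much: 0.6 kcal/mol against 0.4 kcal/mol in the median; the 0.8 kcal/mol reflects how the differences scatter, not how accurate either level is.

In this pair the difference changes by 0.3 kcal/mol, within the rule's 0.8 kcal/mol; the formyl member stays the lower member, at B3LYP/def2-SVP and at B3LYP-D3(BJ)/def2-SVP.

How often such an estimate holds was counted on some computed cases of the class; for further cases it may hold less often.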